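`C/[C:8](O)=[CH:9]/[CH:7]=[CH:4]/C`

The bonds change within a ring of four atoms: C8, C9, C7 and C4. In the reactant of the hydrogen member, `C/[C:8](O)=[CH:9]/[CH:7]=[CH:4]/C`, these atoms stand as an open chain with double bonds drawn at C8-C9 and C7-C4 and a single bond at C9-C7. In the product, `C[C@:8]1(O)[CH:9]=[CH:7][C@H:4]1C`, C8-C4 forms as a new bond and the chain has become a cyclobutene. C8-C9 drops to a single bond. C7-C4 drops to a single bond. C9-C7 rises to a double bond. C8 bears a hydroxyl group and a methyl group, and C4 bears a methyl group.

The methyl member, `C/[C:8](O)=[C:9](C)/[CH:7]=[CH:4]/C`, has the same skeleton with one change: the hydrogen on C9 is replaced by a methyl group, and its product is `C[C:8]1(O)[C:9](C)=[CH:7][CH:4]1C`. C9 is a member of the reacting ring and the direct neighbour of C8, one of the two atoms joined by the new bond. C9 itself takes no new partner; its two ring bonds change in order. What does a methyl group at this position do to the barrier? Does it alter the closing bond at the saddle point? Does it alter the energy of the ring that results?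

For the energies, the level is B3LYP-D3/TZVP in the gas phase and the energies are given in electronic energy, unless something else is named; a barrier is counted from the reactant as the data set optimised it on its own. The energies are the RGD1 data set's own, at B3LYP-D3/TZVP; the set assigned each saddle point to its reaction with a trained classifier and reports no path followed from any of them at a DFT level; bond orders and charges are ours, at B3LYP-D3(BJ)/def2-SVP on the data set's geometries. For the barrier, the computed result is that going from the hydrogen member to the methyl member lowers the barrier in electronic energy at B3LYP-D3/TZVP in the gas phase (above the reactant as the data set optimised it on its own) by 4.4 kcal/mol, from 51.7 kcal/mol to 47.3 kcal/mol.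

The group stands next to C8. The bond to ask about is C8-C4. For what is said of that bond, by bond order is meant the Wiberg bond order in the IAO basis, at B3LYP-D3(BJ)/def2-SVP on the data set's geometries. At the two saddle points, the two members are about the same in the C8-C4 distance and the share of its change in bond order that C8-C4 has made, all at the transition state. On the position of each saddle point between its two sides, the transition state is central in both members.

There remains the cyclobutene side of each reaction. For the two products, the reaction energy in electronic energy at B3LYP-D3/TZVP in the gas phase (between the molecules of the two sides, each as the data set optimised it on its own) for the hydrogen member, 20.2 kcal/mol, is higher than that for the methyl member, 13.7 kcal/mol.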